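Before anything is weighed, what stands on the page? `CC(C)(C)[CH:5]=[N+:1]=[N-:3].C1COC([C:7]#[CH:4])O1>>CC(C)(C)[C@H:5]1[N:1]=[N:3][CH:4]=[C:7]1C1OCCO1`

The forecaster thought of the diazo compound as a chain with two termini. C5 and N3 would be those termini, and C4 and C7 of the alkyne would receive them. As drawn, from left to right, this step is a 1,3-dipolar cycloaddition of a diazo compound to an alkyne. Partner A is `CC(C)(C)[CH:5]=[N+:1]=[N-:3]`, which bears N1, N3 and C5, and partner B is `[CH:4]#[C:7]C1OCCO1`, which bears C4 and C7.

What can be read off the drawing alone? C5 carries the tert-butyl group and one hydrogen, C7 carries the ring with two oxygens, and C4 carries one hydrogen. Two bonds form, C5-C7 and N3-C4, and they close a ring of five atoms in the product: C5, N1, N3, C4 and C7. The drawing gives no distance and no energy, and those are what have to be known.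

What would someone holding only these structures say about them? The forecaster reasoned that the tert-butyl group would make the diazo carbon C5 richer in electrons. It reasoned that the two oxygens at C7 would withdraw mildly, and it expected C5-C7 to be the shorter forming bond at the transition state. The forecaster argued that the tert-butyl group meeting the ring at C7 would keep that bond from being very short. N3-C4 should be noticeably longer, since it would join a weakly electrophilic nitrogen to an unsubstituted carbon. The forecaster reasoned that an alkyne with no strongly activating group would be a poorer partner for the dipole than an activated alkene. It expected the height of the barrier to reflect that. The forecaster judged that a strongly exothermic step should keep both forming bonds long at the saddle point, and it concluded that the transition state would be central.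

What does the calculation say of the path itself? Along the path the bonds change in one stage.

How do the frontier orbitals stand? Partner A brings the HOMO of partner A at -5.7 eV at B3LYP-D3(BJ)/def2-SVP and the LUMO of partner A at -1.2 eV at B3LYP-D3(BJ)/def2-SVP. Partner B brings the HOMO of partner B at -7.3 eV at B3LYP-D3(BJ)/def2-SVP and the LUMO of partner B at 0.6 eV at B3LYP-D3(BJ)/def2-SVP. Which pairing of an occupied with an empty orbital lies closer? The gap from the HOMO of partner A to the LUMO of partner B at B3LYP-D3(BJ)/def2-SVP, 6.3 eV, and the gap from the HOMO of partner B to the LUMO of partner A at B3LYP-D3(BJ)/def2-SVP, 6.1 eV, are about the same.

How high is the climb? That question needs a convention: unless something else is named, barriers are counted from the complex of the two partners and given in electronic energy, in the gas phase, at ωB97M-V/def2-TZVP//B3LYP-D3(BJ)/def2-SVP. The step has to pass a 16.8 kcal/mol barrier in electronic energy above the complex of the two partners at ωB97M-V/def2-TZVP//B3LYP-D3(BJ)/def2-SVP in the gas phase. The blind forecast of 17.0 kcal/mol for the barrier in electronic energy above the complex of the two partners at ωB97M-V/def2-TZVP//B3LYP-D3(BJ)/def2-SVP in the gas phase proved 0.2 kcal/mol too high, which counts as a hit. For the step as a whole the calculation gives a reaction energy of -56.5 kcal/mol in electronic energy between the minima at the two ends of the path at ωB97M-V/def2-TZVP//B3LYP-D3(BJ)/def2-SVP in the gas phase.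

How far apart are the reacting atoms at the top of the climb? Between the two carbons, the optimised structure has C5-C7 at 2.30 Å at the transition state. The forecast of 2.25 Å for C5-C7 proved 0.05 Å too short, which counts as a hit. On the nitrogen side stands N3-C4 at 2.28 Å. The forecast of 2.45 Å for N3-C4 proved 0.17 Å too long. What is the yardstick for those distances? The finished ring has C5-C7 at 1.50 Å at the product end of the path and N3-C4 at 1.42 Å.

A distance alone leaves open how much bonding exists, so a second measure is needed. Bond orders are Wiberg bond orders in the IAO basis and charges are IAO charges, at B3LYP-D3(BJ)/def2-SVP. The new contacts carry a C5-C7 bond order of 0.29 at the transition state and an N3-C4 bond order of 0.27. The bonds that the partners bring along stand at a C5-N1 bond order of 1.31, a C7-C4 bond order of 2.56 and an N1-N3 bond order of 2.28.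

How far along the way to the ring is each new contact? C5-C7 has made 29% of its change in bond order, and N3-C4 has made 23% of its change in bond order. Where, then, does the saddle point sit on the path? The two forming bonds have made 26% of their change in bond order on average. The blind forecast that the transition state would be central does not hold: the saddle point is early.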